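The question is what this step builds from its two reactants, and where it stands in its class. At the reacting atoms of `[CH:2]#[N+:5][CH2-:6].C[C:4]#[C:1]c1ccc(F)cc1>>C[C:4]1=[C:1](c2ccc(F)cc2)[CH2:6][N:5]=[CH:2]1`, C2 of the nitrile ylide `[CH:2]#[N+:5][CH2-:6]` carries one hydrogen and C6 carries two, while on the alkyne `C[C:4]#[C:1]c1ccc(F)cc1` a methyl group sits on C4 and a para-fluorophenyl group on C1. As drawn, from left to right, this step is a 1,3-dipolar cycloaddition of a nitrile ylide to an alkyne. The ylide is a chain of three heavy atoms: a carbon-nitrogen triple bond joins C2 to N5, and a single bond joins N5 to C6. N5 bears a formal positive charge and C6 a formal negative charge. In the alkyne, a triple bond joins C4 to C1, and neither atom bears a hydrogen. The product `C[C:4]1=[C:1](c2ccc(F)cc2)[CH2:6][N:5]=[CH:2]1` is one uncharged molecule with a five-membered ring made of C2, N5, C6, C1 and C4. Two bonds are new on the product side: C2-C4 forms between the ylide's one-hydrogen carbon and the methyl-bearing alkyne carbon, and C6-C1 forms between the ylide's methylene end and the aryl-bearing alkyne carbon. No bond is drawn as breaking. In the ring, C4-C1 is a double bond, and the carbon-nitrogen link at C2 is also a double bond. Both levels are run on one set of geometries, from B3LYP-D3(BJ)/def2-SVP; reaction energies are differences between the separate, relaxed molecules of the two sides; the energies are electronic, in the gas phase. From B3LYP-D3(BJ)/def2-SVP to ωB97M-V/def2-TZVP this step's reaction energy goes from -89.5 kcal/mol to -92.9 kcal/mol: the reaction energy shifts by -3.4 kcal/mol. Within the class, over 296 counted steps, the shift has its median at -2.9 kcal/mol; -4.5 kcal/mol to -2.2 kcal/mol holds eight of ten; this step, one of those counted, lies inside that span. Given a further step of the class, the estimate of the reaction energy at ωB97M-V/def2-TZVP is the value at B3LYP-D3(BJ)/def2-SVP less 2.9 kcal/mol; 1.6 kcal/mol is the margin, as far as that span reaches from the median; the margin tells how well the one level can stand in for the other in this class, not how accurate either is. This step by the rule: -89.5 kcal/mol less 2.9 kcal/mol comes to -92.4 kcal/mol; at ωB97M-V/def2-TZVP the calculation gives -92.9 kcal/mol; the two values lie 0.5 kcal/mol apart, inside the margin.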